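Which bond forms in this step, and which breaks?

`[Pd+:5]([c:6]1c(Cc2ccc(cc2)SC)cc(s1)[C@H]1[C@H](O)[C@@H](O)[C@H](O)[C@H](O1)CO)(<-[OH:1][B-:4]1(OCCO1)[c:3]1ccc(cc1)F)<-[P:2](C)(C)C>>[Pd:5](<-[P:2](C)(C)C)([c:6]1c(Cc2ccc(cc2)SC)cc(s1)[C@@H]1O[C@H](CO)[C@@H](O)[C@@H]([C@H]1O)O)(<-[OH:1][B:4]1OCCO1)[c:3]1ccc(F)cc1`

Pd5-C3 forms and C3-B4 breaks. OrbMol v2 (a neural network potential) yielded both geometries and energies. On the drawing, Pd5 holds the thienyl carbon C6, the hydroxyl oxygen O1 and P2. The phosphine is trimethylphosphine, bound through P2. B4 holds O1, both oxygens of the glycol ring and C3 of the fluorophenyl ring. The drawing leaves it out, but C3 bridges B4 and Pd5 from the start. The step is a transmetalation from a bound boronate.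

The forecaster, seeing only this drawing, took Pd5 for a cationic square-planar centre whose weak site opposite P2 was already lightly held by C3, with O1 opposite the strongly donating C6. That made the ring of Pd5, O1, B4 and C3 preorganised, with no ligand needing to leave. Anionic B4 made its aryl group nucleophilic, and the glycol oxygens were thought to help the release by donating into boron as it relaxed to a neutral planar centre, while the para fluorine was judged to take only a little from C3. The forecaster weighed the pull between cationic palladium and anionic boron against the stabilisation that the same ion pairing and the palladium-arene contact gave the start. The main cost was placed in rehybridising C3, as its π-type contact became a σ bond and boron lost its pyramidal shape. A phosphine opposite the aryl seemed acceptable. The forecaster therefore settled on a modest barrier and an early to central saddle point, with the forming bond already well advanced, the breaking bond only stretched, and O1 staying on palladium as a donor of the neutral borate ester.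

Only this step of the coupling was computed, starting from the bound boronate. Pd5-C3 passes from 2.36 Å in the first minimum to 2.16 Å at the transition state and to 2.05 Å in the second minimum. The guess of 2.20 Å for the forming bond at the transition state proved 0.04 Å too long. C3-B4 is 1.64 Å in the first minimum and 1.99 Å in the transition structure. On the breaking bond at the transition state the forecaster offered 1.86 Å, which is 0.13 Å too short. The potential was fitted to ωB97M-V/def2-TZVPD. At the saddle point the four atoms on Pd5 pair off, C3 across from P2 and O1 across from C6. The angle P2-Pd5-C3 is 177° in the transition state and 176° in the second minimum. The angle C3-Pd5-O1 is 69° in the first minimum, 80° at the saddle and 90° in the second minimum. The total of the angles between the oxygens at B4 goes from 325° in the first minimum to 341° at the saddle point and to 360° in the second minimum. B4-O1 moves from 1.56 Å through 1.46 Å at the transition state to 1.39 Å. Pd5-O1 runs from 2.11 Å in the first minimum to 2.14 Å at the transition state. Gas-phase electronic energy is meant, measured from the starting minimum. The step takes a climb of 12.0 kcal/mol to the saddle point. A single starting conformer lies behind the barrier. For the barrier the forecast stood at 10.5 kcal/mol, 1.5 kcal/mol too low. The end minus the start is -0.6 kcal/mol, too little to call one the lower.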